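`FC(F)C/[C:3](=[O+:4]/[O-:5])[CH2:6]C(F)F`

H6-O5 has to be made and H6-C6 has to be broken in `FC(F)C/[C:3](=[O+:4]/[O-:5])[CH2:6]C(F)F>>FC(F)C/[C:3]([O:4][OH:5])=[CH:6]/C(F)F`: which atoms take part, and what does each of them bear on either side of the arrow?

As drawn, from left to right, this step is a 1,4-shift of a hydrogen from the syn alkyl group of a carbonyl oxide to its end oxygen.

The reactant is a carbonyl oxide with C3 as its carbonyl carbon. C3 is joined by a double bond to O4, and O4 is joined by a single bond to the end oxygen O5. O4 bears the formal positive charge and O5 the formal negative charge. C3 also carries two identical arms, each a methylene group capped by a difluoromethyl group. C6 is the methylene carbon of one arm: it is bonded to C3, to the difluoromethyl carbon of that arm, to H6 and to one further hydrogen. The chain from C6 to O5 runs through C3 and O4. In the step, H6-C6 breaks and H6-O5 forms, C6-C3 rises to a double bond, and C3-O4 drops to a single bond. The product is a neutral alkene with a hydroperoxy group on C3: O5 now bears the former H6, and C6 now bears one hydrogen and the difluoromethyl group.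

In this class one molecule passes through the saddle point; level, geometries and harmonic frequencies: B3LYP-D3(BJ)/def2-SVP; an ideal gas, 298.15 K, 1 atm; barriers count from the reactant at its lowest located minimum. A free energy of activation holds more than the electronic barrier: the changes in zero-point energy and thermal enthalpy, and the entropy change times minus the temperature. This step's barrier goes from 18.2 kcal/mol in electronic energy to 15.1 kcal/mol in free energy: by -3.1 kcal/mol. The class is counted over 52 steps: their median correction is -2.5 kcal/mol, and four in five of them fall between -3.5 kcal/mol and -2.1 kcal/mol; the step told here lies inside that range. Taking 2.5 kcal/mol off the electronic barrier of each of these steps gave the one in free energy to within 1.0 kcal/mol in at least four cases in five: the margin to keep. 18.2 kcal/mol less 2.5 kcal/mol leaves 15.7 kcal/mol; computed: 15.1 kcal/mol; the gap, 0.6 kcal/mol, lies inside the margin.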